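The bonds to be made and broken carry their atom labels in the reaction as drawn: `[H]/N=[CH:7]\[CH:4]=C.N[NH:1]O>>C=[CH2:4].[H]/N=[CH:7]\[N:1](N)O`. A class here gathers steps in which the same bonds change; in this step a carbon-hydrogen bond forms, a carbon-nitrogen bond forms, a carbon-carbon bond breaks and a hydrogen-nitrogen bond breaks; its fellow members are steps that start from two molecules, from a public data set, recomputed here. The class takes in which changing bonds share an atom and leaves out all else in a structure; in size the members go up to 10 non-hydrogen atoms.

H1-C4 and N1-C7 are the bonds to make, N1-H1 and C7-C4 the bonds to break. One molecule, `[H]/N=[CH:7]\[CH:4]=C`, is an open chain of three carbons and a nitrogen: an imine joined to a vinyl group. Its imine nitrogen bears a hydrogen and is double-bonded to C7. C7 carries one hydrogen of its own and a single bond to C4. C4 also carries one hydrogen and is double-bonded to a methylene end. The other molecule, `N[NH:1]O`, is an open chain of two nitrogens with a hydroxyl group at one end. N1 holds that hydroxyl group, an amino group and H1, all by single bonds. Neither molecule carries a formal charge. At the saddle point the reacting atoms N1, H1, C4 and C7 form a ring of four atoms. Two new molecules come out of the step. In ethene, `C=[CH2:4]`, C4 bears the former H1 in place of C7. In `[H]/N=[CH:7]\[N:1](N)O`, C7 bears N1 in place of C4, and N1 now holds C7 beside its hydroxyl and amino groups.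

B3LYP-D3(BJ)/def2-SVP for energies, geometries and harmonic frequencies alike, ideal gases at 298.15 K and 1 atm each; in this class two molecules meet at the saddle point, and barriers count from the separated molecules. Three terms lead from the electronic barrier to the free energy of activation: zero-point energy, thermal enthalpy, and minus the temperature times the entropy, each as a change. This step's barrier is 73.5 kcal/mol in electronic energy and 81.3 kcal/mol in free energy: a correction of +7.8 kcal/mol. Taken alone the entropy term amounts to +11.4 kcal/mol; joining two freely moving molecules into one unit at the saddle point trades translation and rotation for vibration. +9.7 kcal/mol is the median correction over 88 of the class's steps, and +8.3 kcal/mol to +11.2 kcal/mol holds four in five of them; the step told here lies under that range. The rule to carry over: electronic barrier plus 9.7 kcal/mol gives the barrier in free energy, within 1.5 kcal/mol for at least four in five counted steps. The rule's answer for this step is 83.2 kcal/mol, the calculated barrier 81.3 kcal/mol; they part by 1.9 kcal/mol: outside the margin. B3LYP-D3(BJ)/def2-SVP puts this step's electronic barrier too low: on the same geometries ωB97M-V/def2-TZVP gives 80.7 kcal/mol.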